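Picture what the forecaster had in front of it. It saw the two reactants, `C[CH2:9][CH3:3]` and `NN[CH:7]=[O:6]`, the two products, `C[CH:9]1[O:6][CH:7]1NN` and `[CH4:3]`, and the bonds that change. It saw no number of the calculation. What do the drawings tell you on their own? C9 is the middle carbon of the alkane, and it carries H9 and the methyl carbon C3. Between reactant and product, C9-H9 breaks and C9-C3 breaks. The bond C3-H9 forms, and that gives methane. In the other reactant C7 and O6 are joined by a double bond. C9-C7 forms and C9-O6 forms, so a ring of three atoms closes around C9, C7 and O6.

How did the forecaster reason from there? The forecaster pictured C9 as an incipient carbene that the carbon-oxygen double bond would capture. It reasoned that two strong bonds at an unactivated carbon would have to be largely broken before the new bonds could compensate. The forecaster thought that the hydrazinyl group on C7 could not bring down a barrier dominated by alkane cleavage, so it expected a very high barrier. It reasoned that the product should lie above the reactants, and that the transition state should therefore be late. It expected C9-C3 to be stretched a long way at the transition state, and it expected C3-H9 to be fairly short there though not complete.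

Now look at the saddle point itself. What are the distances? The geometry has C3-H9 at 1.24 Å and C9-C7 at 1.79 Å and C9-O6 at 2.43 Å and C9-H9 at 1.29 Å and C9-C3 at 1.83 Å at the transition state. To ask how far each bond has changed you need a convention: the charges are IAO charges and the bond orders are of Wiberg's kind, in the IAO basis, at B3LYP-D3(BJ)/def2-SVP on the data set's geometries. On the methane bond: C3-H9 has made 47% of its change in bond order at the transition state. On the bond to the departing methyl group: C9-C3 has made 46% of its change in bond order. On these two side by side: at the transition state, C3-H9 and C9-C3 are about equally far along. And the ring? On its carbon-carbon side, C9-C7 has made 64% of its change in bond order at the transition state; on its carbon-oxygen side, C9-O6 has made 15% of its change in bond order. On the remaining bond to hydrogen: C9-H9 has made 59% of its change in bond order. Over the whole set, the several forming and breaking bonds have made 46% of their change in bond order on average.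

How high does all this stand? A word on the energies comes next: what follows is electronic energy at B3LYP-D3/TZVP in the gas phase wherever nothing else is named, with each barrier counted from the separate reactants, each as the data set optimised it on its own. The energies are the RGD1 data set's own, at B3LYP-D3/TZVP; the set assigned the saddle point to this reaction with a trained classifier and reports no path followed from it at a DFT level; bond orders and charges are ours, at B3LYP-D3(BJ)/def2-SVP on the data set's geometries. The calculation gives a 110.8 kcal/mol barrier in electronic energy at B3LYP-D3/TZVP in the gas phase (above the separate reactants, each as the data set optimised it on its own). For the two sides it gives a reaction energy in electronic energy at B3LYP-D3/TZVP in the gas phase (between the molecules of the two sides, each as the data set optimised it on its own) that comes to 37.4 kcal/mol. For the way back it gives a 73.4 kcal/mol reverse barrier in electronic energy at B3LYP-D3/TZVP in the gas phase (above the separate products, each as the data set optimised it on its own).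

You can now go through the items one by one. On the barrier: the blind forecast of 110.0 kcal/mol for the barrier in electronic energy at B3LYP-D3/TZVP in the gas phase (above the separate reactants, each as the data set optimised it on its own) lies 0.8 kcal/mol under the calculated value and counts as a hit. On the methane bond: the blind forecast of 1.35 Å for C3-H9 at the transition state is 0.11 Å longer than the calculated value and counts as a hit. On the bond from C9 to the methyl carbon: the forecast of 2.15 Å for C9-C3 is 0.32 Å longer than the calculated value. On the position of the saddle point: the blind forecast that the transition state would be late does not hold: the saddle point is central.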